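The starting material `C=[C:3]1[O:4][C:2](=O)[C@@:8]1(C)C(=O)N(C)C` contains a four-membered ring. Its ring atoms are C2, O4, C3 and C8. C2 carries the carbonyl oxygen of the ring and is bonded to O4 and to C8. C3 carries an exocyclic methylene end and is likewise bonded to O4 and to C8. C8 is a quaternary carbon: beside its two ring bonds it holds a methyl group and a dimethylamide group, with the carbonyl carbon of that amide attached directly to it.

A ring of four bonds can be cut into two fragments of two ring atoms each by breaking a pair of opposite bonds, and there are two such pairs. One pair is C8-C2 and O4-C3, as drawn in `C=[C:3]1[O:4][C:2](=O)[C@@:8]1(C)C(=O)N(C)C>>C=[C:3]=[C:8](C)C(=O)N(C)C.O=[C:2]=[O:4]`. C2 leaves with O4 as carbon dioxide, and C8-C3 rises to a double bond in the allene `C=[C:3]=[C:8](C)C(=O)N(C)C`. The other pair is C8-C3 and C2-O4, as drawn in `C=[C:3]1[O:4][C:2](=O)[C@:8]1(C)C(=O)N(C)C>>C=[C:3]=[O:4].CN(C)C(=O)[C:8](C)=[C:2]=O`. Here O4 leaves with C3 and the methylene end as the ketene `C=C=O`, and C8-C2 rises to a double bond in the substituted ketene `C[C:8](=[C:2]=O)C(=O)N(C)C`. The two bonds broken on one path are the two that gain double-bond character on the other. Both paths leave C8 holding its methyl and dimethylamide groups. The two paths are drawn from mirror-image forms of the starting material, but either enantiomer can take either path.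

The fork raises several questions. How far has each breaking bond come at each transition state? How high does each barrier stand? Where do the charges on the ring atoms differ between the two saddle points?

The charges are IAO charges and the bond orders are of Wiberg's kind, in the IAO basis, at B3LYP-D3(BJ)/def2-SVP. Take the loss of carbon dioxide to begin with. Its transition state has the s-trans shape: the carbonyl group on C8 has its oxygen on the side of its bond to C8 away from the forming double bond C8-C3. In the calculation, C8-C2 has covered 42% of the way to its product bond order at the transition state of the loss of carbon dioxide path, and O4-C3 has covered 78% of the way to its product bond order. The transition state for the loss of a ketene is s-trans as well, with C8-C2 as the forming double bond. On this path, C8-C3 has covered 40% of the way to its product bond order at the transition state of the loss of a ketene path, and C2-O4 has covered 86% of the way to its product bond order.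

Energies enter at this point: barriers are counted from the reactant at its lowest located minimum; unless something else is named they are given in electronic energy, in the gas phase, at ωB97M-V/def2-TZVP//B3LYP-D3(BJ)/def2-SVP. Side by side, the barrier in electronic energy above the reactant at its lowest located minimum at ωB97M-V/def2-TZVP//B3LYP-D3(BJ)/def2-SVP in the gas phase on the loss of carbon dioxide path, 50.7 kcal/mol, and that on the loss of a ketene path, 50.5 kcal/mol, are about the same. Put as a gap, the barrier in electronic energy above the reactant at its lowest located minimum at ωB97M-V/def2-TZVP//B3LYP-D3(BJ)/def2-SVP in the gas phase of the loss of a ketene path and that of the loss of carbon dioxide path lie 0.2 kcal/mol apart, which counts as about the same. The loss of a ketene path and the loss of carbon dioxide path lie too close to name a winner. Each path ends in its own pair of products, and the reaction energy in electronic energy between the separate, relaxed molecules of the two sides at ωB97M-V/def2-TZVP//B3LYP-D3(BJ)/def2-SVP in the gas phase on the loss of a ketene path, 25.1 kcal/mol, is higher than that on the loss of carbon dioxide path, -1.1 kcal/mol.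

What sets the two saddle points apart? As for their place along the paths, the transition state is late in both paths. Which breaking bond has come further on each path? At the transition state of the loss of carbon dioxide path, C8-C2 is less advanced than O4-C3, and C2-O4 is further along than C8-C3 at the transition state of the loss of a ketene path. And the charges? Starting at the carbon that carries the carbonyl oxygen of the ring, the charge on C2 at the transition state of the loss of a ketene path, 0.54 e, is more negative than that at the transition state of the loss of carbon dioxide path, 0.58 e. For the ring oxygen, the charge on O4 at the transition state of the loss of carbon dioxide path, -0.51 e, is more positive than that at the transition state of the loss of a ketene path, -0.54 e. For the carbon bearing the methylene end, the charge on C3 at the transition state of the loss of a ketene path, 0.30 e, is more positive than that at the transition state of the loss of carbon dioxide path, 0.24 e.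

One further pair of barriers remains: the barrier in electronic energy above the reactant at its lowest located minimum at B3LYP-D3(BJ)/def2-SVP in the gas phase on the loss of carbon dioxide path, 46.4 kcal/mol, is lower than that on the loss of a ketene path, 48.3 kcal/mol.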